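Student: How would somebody who sees only the drawn structures size up the opening of this cyclobutanone, and how far off would such a reading be?

Tutor: Let us begin where the forecaster began. The forecaster thought at once of a four-membered ring that falls apart across two opposite bonds. The starting ring is `N[CH:6]1[C:8](=O)[CH2:3][CH2:4]1`, and the drawn products are `N[CH:6]=[CH2:4]` and `O=[C:8]=[CH2:3]`. In the drawing, C6-C8 breaks and C3-C4 breaks. No new bond between the reacting atoms is drawn. The amino group sits on C6, and C6 is joined to the carbonyl carbon C8. C3 and C4 are both methylene carbons of the ring.

From here on the forecaster had to judge how the two ruptures share the work. The forecaster reasoned that a wholly even opening of such a ring would be disfavoured, so it expected an uneven one. The forecaster argued that stretching C6-C8 should put positive character on C6, where the nitrogen lone pair could take it up. It reasoned that negative character would gather on C8, where it mistakenly thought the carbonyl oxygen could accept it, though the lone pair of such an acyl anion is not conjugated with the carbonyl π bond. The forecaster therefore expected C6-C8 to be stretched a long way at the transition state, with the fragments still in contact. To the forecaster, C3-C4 had no such help from its neighbours (a mistake, since the carbonyl group can accept negative character from C3, as in an enolate), so it should be lengthened but still largely whole.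

On the height of the climb, the forecaster thought that this supposed push and pull should make the opening cheaper than that of a ring without the amino group. The forecaster also held that two single bonds would have to be given up, so the barrier should stay high. On the look of the saddle point, the forecaster reasoned that one bond would have gone a long way and the other would not. It would therefore call the transition state central.

Now to what the calculation gives, geometry to begin with. The ring starts out with C6-C8 measuring 1.55 Å at the reactant end of the path and C3-C4 measuring 1.55 Å. At the saddle point the calculation gives lengths of 1.74 Å for C6-C8 and 2.37 Å for C3-C4 at the transition state. Lengths are one way to look at a bond, and bond orders are another; by bond order is meant the Wiberg bond order in the IAO basis, by charge the IAO charge, at B3LYP-D3(BJ)/def2-SVP. On that scale, C6-C8 stands at 34% of its change in bond order at the transition state, and C3-C4 stands at 61% of its change in bond order. The calculation also says that the two breaking bonds have made 48% of their change in bond order on average, and it gives a synchronicity of 0.72 at the transition state. As for the course of the reaction, the path runs in one stage.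

The remaining two ring bonds can be looked at in the same way. The calculation gives a bond order of 1.20 for C6-C4 at the transition state and a bond order of 1.36 for C3-C8.

Next the energies, and a word on how they are counted: the level is M06-2X/def2-TZVP//B3LYP-D3(BJ)/def2-SVP in the gas phase and the energies are given in electronic energy, unless something else is named; a barrier is counted from the minimum at the reactant end of the path. The calculation gives a 52.6 kcal/mol barrier in electronic energy above the minimum at the reactant end of the path at M06-2X/def2-TZVP//B3LYP-D3(BJ)/def2-SVP in the gas phase. For the whole step it gives a reaction energy of 15.7 kcal/mol in electronic energy between the minima at the two ends of the path at M06-2X/def2-TZVP//B3LYP-D3(BJ)/def2-SVP in the gas phase.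

With that we can go through the guesses one at a time. On the bond beside the amino group: the blind forecast of 2.25 Å for C6-C8 at the transition state came out 0.51 Å too long. On the bond between the two methylene carbons: the forecast of 1.75 Å for C3-C4 came out 0.62 Å too short. On the height of the climb: the blind forecast of 38.0 kcal/mol for the barrier in electronic energy above the minimum at the reactant end of the path at M06-2X/def2-TZVP//B3LYP-D3(BJ)/def2-SVP in the gas phase came out 14.6 kcal/mol too low. On the place of the saddle point along the way: the blind forecast that the transition state would be central holds: the transition state is central.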